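`Fc1ccccc1[C:7]#[N+:6][S-:4].c1coc([C:3]#[CH:5])c1>>Fc1ccccc1-[c:7]1[n:6][s:4][cH:5][c:3]1-c1ccco1`

`COC(=O)C[C:7]#[N+:6][S-:4].c1coc([C:3]#[CH:5])c1>>COC(=O)C[c:7]1[n:6][s:4][cH:5][c:3]1-c1ccco1`

Each of the two reactions drawn here, read from left to right, is a 1,3-dipolar cycloaddition of a nitrile sulfide to an alkyne.

One swap separates the two structures, and it is the group on C7. The 2-fluorophenyl member has a benzene ring joined to C7 through a ring carbon, with fluorine on the neighbouring ring carbon. The (methoxycarbonyl)methyl member has a methylene carbon on C7, and that methylene carries a methyl ester. C7 is a reacting atom, and the changed group sits directly on it.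

The rest is common to both members. One reactant is the nitrile sulfide, a chain of C7, N6 and S4: C7 is triple-bonded to N6, N6 has the formal positive charge, and S4, singly bonded to N6, has the formal negative charge. The partner is the same terminal alkyne in both: C3 is bonded to a furan ring at the carbon next to the ring oxygen and triple-bonded to C5, which bears the terminal hydrogen.

Two bonds form: C7-C3 and S4-C5. None breaks. C7-N6 and C3-C5, drawn triple on the left, are ring bonds on the right.

Each product is an isothiazole, a five-membered ring with nitrogen and sulfur bonded to each other and no formal charges. Going round it: C7, N6, S4, C5, C3, and back to C7. The furan ring is on C3, the hydrogen on C5, and the changed group on C7.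

A barrier means, for both members, the height above the separated molecules; at 1.0 kcal/mol or less a gap counts as too close to call; the geometries come from B3LYP-D3(BJ)/def2-SVP for both levels; the kind of energy and the medium stay the same throughout: electronic energy, in the gas phase. At B3LYP-D3(BJ)/def2-SVP, the 2-fluorophenyl member has a barrier of 5.8 kcal/mol and the (methoxycarbonyl)methyl member one of 2.1 kcal/mol: the two lie 3.7 kcal/mol apart, and the (methoxycarbonyl)methyl member has the lower barrier. The barriers at B3LYP-D3(BJ)/def2-TZVP are 8.8 kcal/mol for the 2-fluorophenyl member and 5.8 kcal/mol for the (methoxycarbonyl)methyl member: the (methoxycarbonyl)methyl member has the lower one, by 3.0 kcal/mol. Going from B3LYP-D3(BJ)/def2-SVP to B3LYP-D3(BJ)/def2-TZVP, the barrier of the 2-fluorophenyl member moves by +3.0 kcal/mol, that of the (methoxycarbonyl)methyl member by +3.7 kcal/mol; the (methoxycarbonyl)methyl member's barrier less the 2-fluorophenyl member's makes a gap of -3.7 kcal/mol before the change and of -3.0 kcal/mol after, a move of 0.7 kcal/mol. With 312 pairs of 247 reactions of this class counted, by size, the median move is 2.2 kcal/mol for a barrier and 0.2 kcal/mol for a gap, and eight gaps of ten move by 0.6 kcal/mol or less; where the gap is called at B3LYP-D3(BJ)/def2-SVP, in 99 pairs, the order holds at B3LYP-D3(BJ)/def2-TZVP in 81, turns in none and is too close to call in 18; the count holds this pair too. As for a further pair of this class, carry the gap over from B3LYP-D3(BJ)/def2-SVP to B3LYP-D3(BJ)/def2-TZVP unchanged and allow 0.6 kcal/mol, which covers eight cases of ten; a single barrier is another matter: its median move, 2.2 kcal/mol, is at least twice the gap's, 0.2 kcal/mol; what is counted is how the change of level carries through a pair, not the error of either level. Worked on this pair: a move of 0.7 kcal/mol, beyond the 0.6 kcal/mol that eight of ten keep; the pair's order holds: the (methoxycarbonyl)methyl member has the lower barrier at B3LYP-D3(BJ)/def2-SVP and at B3LYP-D3(BJ)/def2-TZVP.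

How often such an estimate holds was counted on some computed cases of the class; for further cases it may hold less often.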